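`N[C:2](C/[CH:1]=[CH:8]\N)=[O:9]`

Start with the ring in which the bonds change: at the saddle point the reacting atoms C1, C2, O9 and C8 form a ring of four atoms. Keep your eye on those four and the step becomes readable.

Here is the reactant, `N[C:2](C/[CH:1]=[CH:8]\N)=[O:9]`. You see an amide carbonyl, C2 doubly bonded to O9, and one methylene group away from it an alkene, C1 doubly bonded to C8, with an amino group on C8. Here is the product, `N[C@@:2]12C[C@@H:1]1[C@H:8](N)[O:9]2`. What has to happen to get from one to the other? The bond C2-C1 forms. The bond C8-O9 forms. The bond C8-C1 drops to a single bond, and C2-O9 drops to a single bond as well. What do the new bonds close? C2, the methylene carbon and C1 now make a three-membered ring, and C1, C2, O9 and C8 make a four-membered ring in the product, the two sharing the C2-C1 bond. The whole step is written `N[C:2](C/[CH:1]=[CH:8]\N)=[O:9]>>N[C@@:2]12C[C@@H:1]1[C@H:8](N)[O:9]2`.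

The saddle point and the minima on both sides of it were optimised at B3LYP-D3(BJ)/def2-SVP; every other level is a single point on those geometries. That leaves you with questions. How high is the barrier at the level of the geometries? What do the other levels give for it? How much of it belongs to the dispersion term?

One convention before any energy: what follows is electronic energy at B3LYP-D3(BJ)/def2-SVP in the gas phase wherever nothing else is named, with each barrier counted from the minimum at the reactant end of the path.

Now the barriers, one functional after another. For this closure the calculation gives a barrier of 72.8 kcal/mol in electronic energy above the minimum at the reactant end of the path at B3LYP-D3(BJ)/def2-SVP in the gas phase. Take the dispersion term away, and the calculation gives a barrier of 72.4 kcal/mol in electronic energy above the minimum at the reactant end of the path at B3LYP/def2-SVP//B3LYP-D3(BJ)/def2-SVP in the gas phase. Change both functional and basis set, and the calculation gives a barrier of 70.9 kcal/mol in electronic energy above the minimum at the reactant end of the path at ωB97M-V/def2-TZVP//B3LYP-D3(BJ)/def2-SVP in the gas phase.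

And where does the product minimum lie? The calculation gives a reaction energy of 54.5 kcal/mol in electronic energy between the minima at the two ends of the path at B3LYP-D3(BJ)/def2-SVP in the gas phase. The next level in our order yields a reaction energy of 53.9 kcal/mol in electronic energy between the minima at the two ends of the path at B3LYP/def2-SVP//B3LYP-D3(BJ)/def2-SVP in the gas phase. The third yields a reaction energy of 48.0 kcal/mol in electronic energy between the minima at the two ends of the path at ωB97M-V/def2-TZVP//B3LYP-D3(BJ)/def2-SVP in the gas phase.

Only now the shifts against the level of the geometries. As for the dispersion term, at B3LYP-D3(BJ)/def2-SVP, in electronic energy, the D3(BJ) dispersion term moves the barrier, counted from the minimum at the reactant end of the path, by 0.4 kcal/mol, which counts as about the same. As for the other functional, going from B3LYP-D3(BJ)/def2-SVP to ωB97M-V/def2-TZVP//B3LYP-D3(BJ)/def2-SVP, in electronic energy in the gas phase, lowers the barrier, counted from the minimum at the reactant end of the path, by 1.9 kcal/mol.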